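As drawn in `COC(=O)[N-:3][N+:4](C)=[CH2:9].CN(C)C(=O)[C:1]#[CH:8]>>COC(=O)[N:3]1[N:4](C)[CH2:9][CH:8]=[C:1]1C(=O)N(C)C`, a methoxycarbonyl group sits on N3, which carries the negative charge, and its neighbour N4 carries the positive charge, a methyl group and a double bond to C9, a methylene carbon with two hydrogens. This first molecule is neutral overall, with its charges on two adjacent nitrogens, and its atoms N3, N4 and C9 form a chain whose two ends are the reacting atoms. The second molecule is a terminal alkyne: C8 bears a hydrogen, and C1 bears the dimethylamide group, whose carbonyl carbon is bonded directly to the triple bond. C9-C8 forms between the methylene carbon and the hydrogen-bearing alkyne carbon, and N3-C1 forms between the negatively charged nitrogen and the amide-bearing alkyne carbon. C9-N4 drops to a single bond, and C8-C1 drops to a double bond. The product has a new five-membered ring, with a carbon-carbon double bond in it and no formal charges. C1 now bears N3 and the dimethylamide group, and C8 bears C9 and a hydrogen.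

42 reactions that we have computed ourselves make up a card (a summary in numbers, counted over reactions of one class) of this reaction's class: each is, as drawn, a 1,3-dipolar cycloaddition of an azomethine imine to an alkyne; without exception they pair an azomethine imine with a terminal alkyne; where a reaction has more than one path, the card counts the one that bonds the substituted carbon of the alkyne to the nitrogen end of the dipole. The level is ωB97M-V/def2-TZVP//B3LYP-D3(BJ)/def2-SVP in the gas phase, the energies are electronic, and a barrier counts from the separated molecules. The card's median barrier is 9.9 kcal/mol, and eight of ten of its barriers lie between 4.4 kcal/mol and 13.3 kcal/mol. As an estimate for a member left out, the median of the others has a mean absolute error of 2.7 kcal/mol; for 43% of the members it lies within two kcal/mol. The card's estimate for this reaction, made without it, comes to 10.0 kcal/mol. The calculation on this reaction itself puts the barrier at 4.6 kcal/mol. Of the card's barriers eight in ten fill a range, and this one lies inside it. Estimate and calculation lie 5.4 kcal/mol apart, the estimate too high; on the mean the card errs by 2.7 kcal/mol, so this miss is the larger. At the saddle point, for C9-C8 eight of ten of the card's reactions have 2.05 Å to 2.28 Å, the card estimates 2.15 Å, and the calculation gives 2.09 Å; for N3-C1 eight of ten of the card's reactions have 2.39 Å to 2.62 Å, the card estimates 2.50 Å, and the calculation gives 2.56 Å.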